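Look with me at what you can read off the reacting atoms in `C[NH:3][C:8](N)(N)[CH2:9][OH:6]>>C[NH:3][CH2:9][C:8](N)(N)[OH:6]`: C8 bears two amino groups and the nitrogen N3, and its neighbour C9 is a methylene carbon that bears the oxygen O6. Sorted by what happens to the bonds, this step stands with steps that start from one molecule, from two public data sets, recomputed alike, in which likewise a carbon-nitrogen bond forms, a carbon-oxygen bond forms, a carbon-nitrogen bond breaks and a carbon-oxygen bond breaks. The class takes in which changing bonds share an atom and leaves out all else in a structure; in size the members go up to 10 non-hydrogen atoms. What is the reactant? You have one open-chain, uncharged molecule. N3 carries a methyl group and one hydrogen, and O6 carries one hydrogen as a hydroxyl group. C8 has four single bonds, to three nitrogens and to C9, and it bears no hydrogen. Which bonds change? C8-N3 breaks and C9-O6 breaks, while C9-N3 forms and C8-O6 forms, all in the same step. What do the reacting atoms look like at the saddle point? N3, C8, C9 and O6 form a ring of four atoms. And what is new in the product, `C[NH:3][CH2:9][C:8](N)(N)[OH:6]`? The new bonds put N3, with its methyl group and its hydrogen, on the methylene carbon C9, and the hydroxyl group on C8, which now bears the two amino groups and O6. Barriers from the minimum at the reactant end of the path, in electronic energy, in the gas phase, on geometries optimised at B3LYP-D3(BJ)/def2-SVP. This step's barrier reads 78.4 kcal/mol at B3LYP/def2-SVP and 78.5 kcal/mol at B3LYP-D3(BJ)/def2-SVP, a move by +0.1 kcal/mol. The class's own record, 107 steps computed alike: a median move of -0.2 kcal/mol, eight of ten from -0.8 kcal/mol to +0.3 kcal/mol: this step lies inside that span. A small median move, -0.2 kcal/mol: the allowance is what to mind; for a next step of this class computed alike, add the class's median to its barrier at B3LYP/def2-SVP and allow 0.6 kcal/mol either way for the barrier at B3LYP-D3(BJ)/def2-SVP: in the class itself that held for eight of ten or more of the steps. With nothing added this step's barriers at B3LYP/def2-SVP and at B3LYP-D3(BJ)/def2-SVP lie 0.1 kcal/mol apart; with the median added the sum reads 78.2 kcal/mol and misses by 0.3 kcal/mol: within the allowance; on this step the median added makes the miss larger, not smaller. This step is itself among the 107 steps counted.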